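The ring in which the bonds change holds five reacting atoms at the saddle point of `[CH:9]#[N+:5][O-:8].CO[C:6]1=[CH:2]CCC1=O>>CO[C@@:6]12C(=O)CC[C@@H:2]1[CH:9]=[N:5][O:8]2`: C9, N5 and O8 from one partner, C2 and C6 from the other. The partner `[CH:9]#[N+:5][O-:8]` is the parent nitrile oxide, a chain of three heavy atoms whose ends are C9 and O8. As drawn, C9 carries one hydrogen and is triply bonded to N5, N5 bears a positive formal charge, and O8 bears a negative one. The other reactant, `CO[C:6]1=[CH:2]CCC1=O`, is a cyclopentenone. Its ring double bond joins C2, which carries one hydrogen, to C6, which carries the methoxy group and stands next to the ketone carbon. Two methylene groups lead from C2 round to that ketone carbon and close the ring of five carbons.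

The ends of the chain can meet the two alkene carbons in two orientations, and the one drawn pairs C9 with C2 and O8 with C6. Two bonds form in the same step, C9-C2 and O8-C6. C9-N5 drops to a double bond, and C2-C6 drops to a single bond. The product `CO[C@:6]12[O:8][N:5]=[CH:9][C@H:2]1CCC2=O` carries no formal charges as drawn. It consists of two five-membered rings that share C2-C6, and the new ring runs through O8, N5, C9, C2 and C6. C6 now bears the methoxy oxygen, O8, C2 and the ketone carbon, while C2 keeps its hydrogen, and both are stereocentres as drawn. What remains is the height of the saddle point.

Each number in a solvent rests on single points at the gas-phase geometries, in electronic energy at B3LYP-D3(BJ)/def2-SVP, and is set against the gas phase; the barrier is counted from the complex of the two partners; up to 0.5 kcal/mol counts as about the same. The calculation gives this step a barrier of 10.9 kcal/mol in the gas phase. In the conductor-like model acetonitrile raises the barrier by 1.0 kcal/mol and toluene raises it by 0.6 kcal/mol. In SMD acetonitrile raises the barrier by 0.7 kcal/mol and toluene raises it by 0.6 kcal/mol. Which of the two continuum models is used, the conductor-like one or SMD, moves the barrier by no more than 0.5 kcal/mol for either solvent. The methoxy group and the ketone appear unchanged in the product as drawn. Charges are IAO charges. The labelled atoms are C9, N5 and O8 of the nitrile oxide and the alkene carbons C2 and C6 of the cyclopentenone; at them C9-C2 and O8-C6 form, C9-N5 drops to a double bond, C2-C6 drops to a single bond, and N5-O8 is drawn single on both sides. At the transition state the labelled atoms bear 0.13 e less charge, signs aside, than at the reactant end of the path. Of every 100 steps computed alike whose labelled atoms bear over 0.10 e less charge, signs aside, at the transition state, acetonitrile in the conductor-like model lowers the barrier in 31, leaves it about the same in 36 and raises it in 33: this step is one of the 33 with the higher barrier; in SMD acetonitrile raises this step's barrier.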